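Which groups sit on the reacting atoms? Two cyano groups, a methylene and a substituted phenyl ring are found there in `N#C[C:5]1(C#N)[CH2:4][N:2]1c1ccc(C2CC2)cc1>>N#C[C-:5](C#N)[N+:2](c1ccc(C2CC2)cc1)=[CH2:4]`. The step drawn here, read from left to right, is a ring opening of an aziridine to an azomethine ylide.

What is the reactant? The single molecule `N#CC1(C#N)CN1c1ccc(C2CC2)cc1` holds a three-membered ring made of one nitrogen and two carbons. No second molecule takes part, and the step leads from one species to one species.

Which atom bears what? C5 is a ring carbon with no hydrogen: it is bonded to N2, to C4 and to the carbons of the two cyano groups. C4 is the ring methylene, with two hydrogens, and it is bonded to N2 and C5. N2 is the ring nitrogen. Its third bond goes to the phenyl ring, which carries a cyclopropyl group at the position para to N2.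

Which bonds change? C5-C4 breaks, and this opens the ring. N2-C4 rises to a double bond. No bond forms between atoms that were apart in the reactant: every pair joined in the product is already joined in the reactant. The cyano groups, the phenyl ring and the cyclopropyl group keep their connections.

What is new in the product? In `[CH2:4]=[N+:2](c1ccc(C2CC2)cc1)[C-:5](C#N)C#N` the three-membered ring of the aziridine is gone, and C4, N2 and C5 form an open chain with N2 in the middle. N2 now bears a formal positive charge and a double bond to the methylene C4, and C5 bears a formal negative charge.

The geometries come from B3LYP-D3(BJ)/def2-SVP; the barriers, electronic energies in the gas phase, count from the reactant at its lowest located minimum. This step's barrier is 24.0 kcal/mol at B3LYP-D3(BJ)/def2-SVP and 32.0 kcal/mol at ωB97M-V/def2-TZVP: it moves by +8.0 kcal/mol. In its class, 57 steps computed alike, the same change comes to +8.1 kcal/mol in the median and to between +7.3 kcal/mol and +8.3 kcal/mol in eight of ten: this step lies inside that span. Add the class's median to a barrier at B3LYP-D3(BJ)/def2-SVP: in eight of ten or more of these steps the sum lay within 0.8 kcal/mol of the barrier at ωB97M-V/def2-TZVP; on a next step of the class allow for as much. For this step too the sum came within the allowance: 32.1 kcal/mol, 0.1 kcal/mol from its barrier at ωB97M-V/def2-TZVP.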